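`CC(C)(C)[C:3](/[CH:8]=[C:5](/C)[O:6][CH:1]=O)=[O:7]>>CC(C)(C)/[C:3](=[CH:8]/[C:5](C)=[O:6])[O:7][CH:1]=O`

`C/[C:5](=[CH:8]/[C:3](C(F)(F)F)=[O:7])[O:6][CH:1]=O>>C[C:5](/[CH:8]=[C:3](/C(F)(F)F)[O:7][CH:1]=O)=[O:6]`

Read from left to right, both reactions drawn here are of one class: each is a 1,5-shift of an acyl group between the two oxygens of an enol ester of a 1,3-dicarbonyl compound.

The two structures differ at a single position: C3 bears a tert-butyl group in the tert-butyl member and a trifluoromethyl group in the trifluoromethyl member. All else in the drawings is common to both. Each reactant is an enol ester: C5 carries a methyl group and O6, C5 and C8 share a double bond, and C8 is joined to C3, a ketone carbon double-bonded to O7. O6 bears the formyl group, whose carbon is C1. In both members the new bond O7-C1 forms and O6-C1 breaks, so the formyl group ends on the other oxygen. Along the chain between the two oxygens the drawn bonds change as well: C5-O6 rises to a double bond, C8-C5 drops to a single bond, C3-C8 rises to a double bond, and O7-C3 drops to a single bond. The varied group is bonded to neither O6, O7 nor C1: its attachment atom C3 keeps all its neighbours and stands next to O7, the atom that takes up C1. Each product is the isomeric enol ester: C5 is now a ketone carbon bearing its methyl group, and C3 keeps its varied group and carries the formyl group through O7.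

The level and the medium stay the same throughout: B3LYP-D3(BJ)/def2-SVP, in the gas phase; no structure is optimised anew for the other kind of energy: geometries and harmonic frequencies are those of B3LYP-D3(BJ)/def2-SVP; a gap is called only where it is larger than 1.0 kcal/mol; either member's barrier starts from the reactant at its lowest located minimum; a free energy here means 298.15 K and an ideal gas at 1 atm for every molecule.

The tert-butyl member comes to a barrier of 10.4 kcal/mol in electronic energy, the trifluoromethyl member to one of 12.4 kcal/mol; between the two lies a gap of 2.0 kcal/mol, the tert-butyl member being the lower.

The tert-butyl member's barrier stands at 11.2 kcal/mol and the trifluoromethyl member's at 12.6 kcal/mol in free energy; the tert-butyl member's is the lower by 1.4 kcal/mol.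

With the change of the kind of energy the tert-butyl member's barrier moves by +0.8 kcal/mol and the trifluoromethyl member's by +0.2 kcal/mol; the gap, the trifluoromethyl member's barrier less the tert-butyl member's, goes from +2.0 kcal/mol to +1.4 kcal/mol: a move of 0.6 kcal/mol.

With 311 pairs of 235 reactions of this class counted, the sizes of the moves have these medians: 0.6 kcal/mol for a barrier, 0.4 kcal/mol for a gap; for eight of ten gaps the move is 0.7 kcal/mol or less; 175 of the pairs have a gap that is called in electronic energy: in free energy the order is kept in 148 of these, turned round in none and too close to call in 27; this pair is one of those counted.

Should a further pair of this class come up, the gap in electronic energy carries over to free energy as it is, within 0.7 kcal/mol in eight cases of ten; against a gap's 0.4 kcal/mol, a barrier's own median move is 0.6 kcal/mol: more, but not twice as much; the 0.7 kcal/mol comes from the spread of the gaps' moves and says nothing of the error of the harmonic treatment.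

For this pair the gap's move is 0.6 kcal/mol: within the 0.7 kcal/mol that covers eight cases of ten; and the order stands: the lower barrier is the tert-butyl member's in electronic energy and in free energy.

How often such an estimate holds was counted on some computed cases of the class; for further cases it may hold less often.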